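`CO[c:2]1[cH:1][cH:5][cH:10]c(=O)[o:7]1.FC(F)(F)[C:3]#[CH:4]>>CO[C@:2]12[CH:1]=[CH:5][C@H:10](C(=O)[O:7]1)[C:3](C(F)(F)F)=[CH:4]2`

`CO[c:2]1[cH:1][cH:5][cH:10]c(=O)[o:7]1.CS[C:3]#[CH:4]>>CO[C@:2]12[CH:1]=[CH:5][C@H:10](C(=O)[O:7]1)[C:3](SC)=[CH:4]2`

The two reactions drawn here belong to one class: read from left to right, each is a Diels-Alder reaction of a 2-pyrone with an alkyne.

The single change between the two structures lies on the alkyne: the trifluoromethyl member carries a trifluoromethyl group on C3, and the methylthio member carries a methylthio group on that same atom. In the methylthio member sulfur is the atom attached to C3; in the trifluoromethyl member it is a carbon bearing three fluorines. C3 is itself a reacting atom and gains a bond in the reaction. Its alkyne partner, C4, bears a hydrogen.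

The other reactant is the same in both members. It is a pyrone, a six-membered ring of five carbons and one oxygen. A methoxy group stands on C2, which is bonded to the ring oxygen O7, and an unlabelled carbonyl carbon links O7 to C10. The four ring carbons C2, C1, C5 and C10 make up the diene.

In both members two bonds form, C10-C3 and C2-C4, and no bond breaks as drawn. C5-C1 rises to a double bond, C10-C5 and C1-C2 drop to single bonds, and C3-C4 drops to a double bond. Each product is a bridged bicycle with C2 and C10 as bridgeheads, joined by three bridges of two atoms each: C1 and C5, C3 and C4, and O7 with the carbonyl carbon.

A barrier means, for both members, the height above the separated molecules; the numbers compared are electronic energies in the gas phase; each structure is the one optimised at B3LYP-D3(BJ)/def2-SVP, whatever the level of its energy; a gap is called only where it is larger than 1.0 kcal/mol.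

At M06-2X/def2-TZVP the barrier is 20.6 kcal/mol for the trifluoromethyl member and 22.6 kcal/mol for the methylthio member; between the two lies a gap of 2.0 kcal/mol, the trifluoromethyl member being the lower.

For the trifluoromethyl member the barrier at ωB97M-V/def2-TZVP is 20.2 kcal/mol, for the methylthio member it is 22.0 kcal/mol; the gap is 1.8 kcal/mol, and the lower barrier is the trifluoromethyl member's.

From M06-2X/def2-TZVP to ωB97M-V/def2-TZVP the trifluoromethyl member's barrier moves by -0.4 kcal/mol and the methylthio member's by -0.6 kcal/mol; the gap, the methylthio member's barrier less the trifluoromethyl member's, goes from +2.0 kcal/mol to +1.8 kcal/mol: a move of 0.2 kcal/mol.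

For the 533 pairs counted in this class, which 315 reactions make up, the same change of level moves a barrier by 0.5 kcal/mol in the median and a pair's gap by 0.3 kcal/mol, sizes without sign; eight of ten gaps move by 0.6 kcal/mol or less; of the 319 pairs whose gap is called at M06-2X/def2-TZVP, the order at ωB97M-V/def2-TZVP is the same in 273, the reverse in none and too close to call in 46; this pair is among those counted.

Where a further pair of the class comes in, the estimate of the gap at ωB97M-V/def2-TZVP is the gap at M06-2X/def2-TZVP, to within 0.6 kcal/mol in eight cases of ten; a barrier by itself moves by 0.5 kcal/mol in the median, more than a gap (0.3 kcal/mol) but less than twice as far; none of these numbers says how accurate either level is.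

This pair's gap moves by 0.2 kcal/mol, within the allowance of 0.6 kcal/mol; the pair's order holds: the trifluoromethyl member has the lower barrier at M06-2X/def2-TZVP and at ωB97M-V/def2-TZVP.

How often such an estimate holds was counted on some computed cases of the class; for further cases it may hold less often.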